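`F[B-:8](F)([CH2:9][CH:4]=[CH2:7])[N+:5](Cc1ccncc1)=[CH2:2]`

Start from the ring: at the saddle point the reacting atoms B8, C9, C4, C7, C2 and N5 make up a ring of six, in a boat. The step as drawn: `F[B-:8](F)([CH2:9][CH:4]=[CH2:7])[N+:5](Cc1ccncc1)=[CH2:2]>>F[B:8](F)[N:5](Cc1ccncc1)[CH2:2][CH2:7][CH:4]=[CH2:9]`. The step drawn here, read from left to right, is a transfer of the allyl group from boron to the imine carbon within the adduct of an allylborane with an imine, over a ring of six, giving an aminoborane.

The reactant `[CH2:7]=[CH:4][CH2:9][B-:8](F)(F)[N+:5](=[CH2:2])Cc1ccncc1` is one molecule, neutral overall, with formal charges on two neighbouring atoms: minus on boron B8, plus on nitrogen N5. B8 has four neighbours: two fluorines, N5 and the allyl carbon C9. The allyl chain runs from the methylene C9 through C4, which carries one hydrogen, to the terminal methylene C7, with the double bond between C4 and C7. N5 has three neighbours: B8, C2 through a double bond, and a methylene that carries a pyridine ring at the carbon opposite the ring nitrogen. C2 is the imine carbon, and it carries two hydrogens and no other group.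

Now the changes. C7-C2 forms, joining the terminal allyl carbon to the imine carbon, and C9-B8 breaks. C7-C4 drops to a single bond, C4-C9 rises to a double bond, and N5-C2 drops to a single bond. The new molecule, `[CH2:9]=[CH:4][CH2:7][CH2:2][N:5](Cc1ccncc1)[B:8](F)F`, has no formal charges. Boron B8 now has three neighbours, the two fluorines and N5, and C2 carries a chain of C7, C4 and C9 with its double bond at the end remote from C2.

Harmonic frequencies, geometries and energies all come from B3LYP-D3(BJ)/def2-SVP; an ideal gas, 1 atm, 298.15 K; both barriers are heights above the reactant at its lowest located minimum; throughout this class one molecule passes through the saddle point. A free energy of activation holds more than the electronic barrier: the changes in zero-point energy and thermal enthalpy, and the entropy change times minus the temperature. The electronic barrier of this step, 11.8 kcal/mol, becomes 12.9 kcal/mol in free energy: the correction amounts to +1.1 kcal/mol. A lone molecule gives up neither its translation nor much of its rotation on the way up, so the entropy term stays small: +1.8 kcal/mol. Among 192 steps of this class the correction runs from +1.0 kcal/mol to +2.4 kcal/mol in four cases of five, with +1.6 kcal/mol as its median; the step told here lies inside that range. Once 1.6 kcal/mol was added, the electronic barrier came within the margin, 0.8 kcal/mol, of the barrier in free energy in at least four of five counted steps; estimate a further step likewise. For this step the sum is 13.4 kcal/mol, the computed barrier 12.9 kcal/mol: a gap of 0.5 kcal/mol, inside the margin.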